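`CO[C@@H:2]1[C:7](=O)[CH:5]=[C:9]1c1cccnc1`

A methoxy group and one hydrogen stand on C2 of `CO[C@@H:2]1[C:7](=O)[CH:5]=[C:9]1c1cccnc1`, and a pyridyl group stands on C9, the ring carbon bonded to C2. The pyridyl group is joined through a ring carbon meta to its nitrogen. The molecule is built on a four-membered carbon ring. Going round this ring, the atoms run C2, C7, C5, C9 and back to C2. C7 is a ketone carbon, with its oxygen as its one substituent, and C5 carries one hydrogen. The ring double bond joins C5 to C9, so the pyridyl group stands on an alkene carbon. C2 is the one saturated ring carbon and the stereocentre of the molecule as drawn. The methoxy-bearing carbon is thus bonded directly to the ketone carbon on one side and to the pyridyl-bearing carbon on the other.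

The change is drawn as one step, `CO[C@@H:2]1[C:7](=O)[CH:5]=[C:9]1c1cccnc1>>CO/[CH:2]=[C:9](\c1cccnc1)[CH:5]=[C:7]=O`. The C7-C2 bond breaks and the ring opens to a chain. In the same step, C7-C5 rises to a double bond, C9-C2 rises to a double bond, and C5-C9 drops to a single bond. The product `CO/[CH:2]=[C:9](\c1cccnc1)[CH:5]=[C:7]=O` is an open chain in which the carbons run C2, C9, C5, C7. The methoxy group stays on C2, which keeps its hydrogen and is now the oxygen-bearing carbon of an enol ether. The pyridyl group stays on C9, the branching point of the chain, which holds C2 by a double bond and C5 by a single bond. C5 keeps its hydrogen and links C9 to C7. C7 keeps its oxygen and ends the chain as the central carbon of a ketene unit, with double bonds to C5 and to oxygen. The stereocentre at C2 is gone, and the C2-C9 double bond has a defined geometry as drawn. Reactant and product contain the same atoms, so the step is an isomerisation.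

A card of this reaction's class is counted over 45 reactions that we have computed ourselves, each with a path that joins its two ends; each is, as drawn, an electrocyclic ring opening of a cyclobutenone to a vinylketene; all of them are computed here along the path that forms the new stereogenic double bond in the (Z) form, start from a cyclobutenone with a group at position 4, and have an aryl or hetaryl group as their varied group. A barrier counts from the minimum at the reactant end of the path; all energies are electronic, at ωB97M-V/def2-TZVP//B3LYP-D3(BJ)/def2-SVP in the gas phase. Eight of ten barriers of the card lie between 21.7 kcal/mol and 32.7 kcal/mol; the median is 26.0 kcal/mol. The card's test on itself: each member is left out in turn and given the median of the others; the mean absolute error is 3.2 kcal/mol, and 42% of the estimates lie within two kcal/mol. The card's estimate for this reaction, made without it, comes to 26.0 kcal/mol. The calculation gives a barrier of 25.4 kcal/mol. This barrier lies inside the span in which eight of ten of the card's barriers lie. The estimate is 0.6 kcal/mol too high; this miss is smaller than the card's mean error, 3.2 kcal/mol. At the saddle point, for C7-C2 eight of ten of the card's reactions have 2.09 Å to 2.17 Å, the card estimates 2.13 Å, and the calculation gives 2.09 Å. By how far its bonds have changed, this is a central transition state.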